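For the step `C/[C:7](N)=[N:1]\[NH:9][CH:2]=O>>C[C@:7]1(N)[N:1]([CH:2]=O)[NH:9]1`, which bonds change between which atoms, and what barrier does the calculation find for it? The bonds change in a ring of four atoms at the saddle point: C7, N1, C2 and N9. A class here gathers steps in which the same bonds change; in this step two carbon-nitrogen bonds form, a carbon-nitrogen bond breaks and a carbon-nitrogen double bond becomes a single bond; its fellow members are steps that start from one molecule, from a public data set, recomputed here. The sorting looks at the changing bonds and at which of them share an atom, at nothing beyond in the molecule; the members hold up to 10 non-hydrogen atoms. The reactant is an open-chain molecule. C7 carries a methyl group and an amino group and is doubly bonded to N1. A single bond links N1 to N9. N9 carries one hydrogen and the formyl group. The carbon of that formyl group is C2, which bears a hydrogen and a doubly bonded oxygen. N9-C2 breaks, and C2-N1 forms. N9-C7 forms as a new bond, and C7-N1 drops to a single bond. The product holds a three-membered ring of C7, N1 and N9. In it C7 bears the methyl group, the amino group and both ring nitrogens, N1 bears the formyl group, and N9 bears one hydrogen. C7 is a stereocentre, drawn with one configuration. One level throughout, B3LYP-D3(BJ)/def2-SVP, gas phase, geometries and harmonic frequencies included; in this class one molecule passes through the saddle point; each barrier is taken from the minimum at the reactant end of the path. At absolute zero the vibrations still hold energy, the zero-point energy; its change up to the saddle point corrects the electronic barrier. With zero-point energy the barrier of this step reads 70.0 kcal/mol, in electronic energy 71.5 kcal/mol: they differ by the correction, -1.5 kcal/mol. -1.9 kcal/mol is the median correction over 97 of the class's steps, and -3.4 kcal/mol to -1.0 kcal/mol holds four in five of them; the step told here lies inside that range. On a further step of the class take 1.9 kcal/mol off the electronic barrier and keep a margin of 1.5 kcal/mol: that held in at least four of five counted steps. On this step the rule predicts 69.6 kcal/mol, the calculation finds 70.0 kcal/mol, 0.4 kcal/mol away, inside the margin.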